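On the left of `C[Se@@:7]([CH2:3][C:6](c1ccc(F)cc1)=[CH2:8])=[O:2]>>C[Se:7][O:2][CH2:8][C:6](c1ccc(F)cc1)=[CH2:3]`, selenium carries a methyl group, an oxygen and an allylic chain. As drawn, from left to right, this step is a [2,3]-sigmatropic rearrangement of an allylic sulfoxide or selenoxide (the Mislow-Evans type). The reactant is a methyl selenoxide: Se7 is double-bonded to O2, single-bonded to the methylene carbon C3, and drawn as a stereocentre. C3 is joined to C6, which bears a para-fluorophenyl group and a double bond to the terminal methylene carbon C8. The fluorine stands on the aryl ring opposite the carbon joined to C6. The product is a selenenate ester: Se7 has two neighbours, the methyl group and O2, and O2 is joined to the methylene carbon C8, which sits on C6, while C3 is now the terminal methylene carbon. C8-O2 forms and C3-Se7 breaks. C6-C3 rises to a double bond, C8-C6 drops to a single bond, and Se7-O2 drops to a single bond. At the saddle point the reacting atoms form a ring of five atoms: Se7, O2, C8, C6 and C3. One level serves throughout, B3LYP-D3(BJ)/def2-SVP, and the energies are electronic; the zero of every barrier is the reactant at its lowest located minimum; the structures are the gas-phase ones throughout, and a solvent model is laid on them in single-point calculations. For this step the calculation gives a barrier of 8.5 kcal/mol in the gas phase and of 10.2 kcal/mol in a conductor-like polarizable continuum model of toluene; the shift with the change of medium is +1.7 kcal/mol. Looking at all 157 counted steps of this class, the shift of the barrier has +1.5 kcal/mol as its median and +1.0 kcal/mol to +1.8 kcal/mol as the span of eight in ten; this step is one of the counted; it lies within that span. For a further step that belongs to this class, its barrier in the gas phase plus 1.5 kcal/mol stands for the one in the conductor-like model of toluene, plus or minus 0.5 kcal/mol, the span's greatest distance from the median; the margin is on the shift alone, not on how true the continuum model is. On the present step 8.5 kcal/mol plus 1.5 kcal/mol comes out at 10.0 kcal/mol; in the conductor-like model of toluene the calculation finds 10.2 kcal/mol; the two lie 0.2 kcal/mol apart, inside the margin; without the 1.5 kcal/mol of the rule the gap is 1.7 kcal/mol.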